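Let us start with what the board shows. In `[cH:6]1[n:2][n:11][c:8](C2CCCC2)[n:7][n:1]1` the ring has six atoms, four nitrogens and two carbons. One ring carbon, C6, carries only a hydrogen; the other, C8, carries the cyclopentyl group. Across from it we set `[CH:5]#[C:3]C`, whose triple bond runs between C5, with its hydrogen, and C3, with its methyl group. We write the step out in full: `C1CCC([c:8]2[n:11][n:2][cH:6][n:1][n:7]2)C1.C[C:3]#[CH:5]>>C[C:3]1=[CH:5][C@@H:6]2[N:2]=[N:11][C@@:8]1(C1CCCC1)[N:7]=[N:1]2`. Reading it, we see C6-C5 form and C8-C3 form, and a new ring closes across the old one. N1-N7 and N2-N11 rise to double bonds, and the product keeps C5-C3 as a double bond.

Now the one change. In the second member we replace the cyclopentyl group with the 1,3-dioxolan-2-yl group, giving `[cH:6]1[n:2][n:11][c:8](C2OCCO2)[n:7][n:1]1`. Both groups are five-membered rings joined through one ring carbon, and in the second that carbon stands between two oxygens. The change sits directly on C8, an atom that gains a bond in this step. C6, C5 and C3 keep their groups, and the partner stays the same.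

What should that do? The forecaster reasoned that anything pulling electron density out of the ring should lower the barrier. It thought the cyclopentyl group would push in a little as a weak sigma donor. The forecaster argued that the two oxygens of the other group would withdraw density inductively through the sigma framework. The forecaster assumed that the approach of the alkyne to C8 would cost about the same with either group. The forecaster expected the 1,3-dioxolan-2-yl member to have the lower barrier. The forecaster guessed a figure for the gap as well.

Energies are given in electronic energy at ωB97M-V/def2-TZVP//B3LYP-D3(BJ)/def2-SVP in the gas phase and a barrier is counted from the separated molecules, unless something else is named. The blind forecast that the 1,3-dioxolan-2-yl member would have the lower barrier holds: the barrier in electronic energy above the separated molecules at ωB97M-V/def2-TZVP//B3LYP-D3(BJ)/def2-SVP in the gas phase for the 1,3-dioxolan-2-yl member, 17.7 kcal/mol, is lower than that for the cyclopentyl member, 19.7 kcal/mol. On the size of the gap, the blind forecast of 1.5 kcal/mol for the gap by which the 1,3-dioxolan-2-yl member would lie below the other, both barriers taken in electronic energy above the separated molecules at ωB97M-V/def2-TZVP//B3LYP-D3(BJ)/def2-SVP in the gas phase, came out 0.5 kcal/mol too small, which counts as a hit. In the calculation, the barrier in electronic energy above the separated molecules at ωB97M-V/def2-TZVP//B3LYP-D3(BJ)/def2-SVP in the gas phase of the 1,3-dioxolan-2-yl member lies 2.0 kcal/mol below that of the cyclopentyl member.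

Now we turn to the two saddle points and set them side by side. The charges are IAO charges and the bond orders are of Wiberg's kind, in the IAO basis, at B3LYP-D3(BJ)/def2-SVP. We begin at C8, the atom that carries the change. The optimised structures give this contrast: the charge on C8 at the transition state of the 1,3-dioxolan-2-yl member, 0.14 e, is more negative than that at the transition state of the cyclopentyl member, 0.18 e. What about C6, C5, C3 and the progress of the two forming bonds, C6-C5 and C8-C3? The two members are about the same in the mean share of their change in bond order that the two forming bonds have made, the charge on C6, the charge on C5, the charge on C3 and the synchronicity, all at the transition state. And where do the saddle points sit along the path? The transition state is early in both members.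

Then the end of the step, where the new ring stands complete. The reaction energy in electronic energy between the separate, relaxed molecules of the two sides at ωB97M-V/def2-TZVP//B3LYP-D3(BJ)/def2-SVP in the gas phase for the cyclopentyl member, -39.1 kcal/mol, is higher than that for the 1,3-dioxolan-2-yl member, -40.5 kcal/mol. One line remains for the board, a second pair of barriers. The barrier in electronic energy above the separated molecules at B3LYP-D3(BJ)/def2-SVP in the gas phase for the cyclopentyl member, 15.0 kcal/mol, is higher than that for the 1,3-dioxolan-2-yl member, 12.4 kcal/mol.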